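Here is the problem on the board: for `C[CH:3](C)[NH:7][CH2:2][NH:6]O>>C[CH:3](C)[NH:6]O.[NH:7]=[CH2:2]`, how high is the barrier above the reactant, and what is the reaction energy? We want both in the following convention. Bond orders (Wiberg, IAO basis) and IAO charges are ours, at B3LYP-D3(BJ)/def2-SVP on the geometries of the RGD1 data set. The saddle point and the energies are that set's own: electronic energies at B3LYP-D3/TZVP in the gas phase, each side as the set optimised it, each molecule on its own. The set assigned the saddle point to this reaction with a trained classifier, and it reports no path followed from it at a DFT level.

Let us read the structures. In the reactant `C[CH:3](C)[NH:7][CH2:2][NH:6]O`, N7 carries the isopropyl carbon C3 on one side and the methylene carbon C2 on the other, and C2 is bonded to N6, the nitrogen that bears the hydroxyl group. In the products, C3 sits on N6, and C2 and N7 are left as a small imine. So C3-N6 forms, C3-N7 breaks and C2-N6 breaks, while C2-N7 rises to a double bond. The four reacting atoms C3, N7, C2 and N6 close a ring of four atoms at the transition state.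

What do we have to decide? How far has each of the three forming and breaking bonds come at the saddle point? For the isopropyl carbon between its two nitrogens, the calculation finds that C3-N7 has made 60% of its change in bond order at the transition state, and C3-N6 has made 37% of its change in bond order. How does C3 stand in distance to the two? In the optimised structure, C3-N6 at the transition state, 2.16 Å, is shorter than C3-N7, 2.46 Å. And the methylene side? There C2-N6 has made 12% of its change in bond order at the transition state, and we see C2-N7 with a bond order of 1.17. Where does that place the saddle point as a whole? Computed over these bonds, the three forming and breaking bonds have made 36% of their change in bond order on average, and the saddle point is early.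

Now, how high is the climb? For this four-membered arrangement the computation returns a barrier above the reactant that comes to 81.1 kcal/mol. And the reaction energy? The exchange comes with a reaction energy of 16.8 kcal/mol. And for the way back there is a 64.2 kcal/mol reverse barrier above the separate products.

The answer: a barrier of 81.1 kcal/mol above the reactant at B3LYP-D3/TZVP; a reaction energy of 16.8 kcal/mol at B3LYP-D3/TZVP.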